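I start with what is drawn. The reactant is `NC(N)(O)C(N)(O)O`, with labels `N[C:7](N)([OH:8])[C:1](O)(O)[NH2:2]`. Two saturated carbons sit side by side, C7 and C1. C7 carries two amino groups and the hydroxyl group O8. C1 carries two hydroxyl groups and the amino group N2. The product is `N[C:7](N)([NH2:2])[C:1](O)(O)[OH:8]`. I compare the two drawings. O8 has moved from C7 to C1, and N2 has moved from C1 to C7. That makes four bonds to keep track of. C7-O8 breaks. C1-N2 breaks. C7-N2 forms. C1-O8 forms. The four reacting atoms, C7, O8, C1 and N2, make up a ring of four atoms at the transition state. No other molecule is drawn, so the exchange happens within this one molecule.

Now the view from the structures alone. The forecaster reasoned that a positive charge arising on C7 would be shared by the lone pairs of the two amino groups there. It reasoned that the hydroxyl group would be the better leaving group of the two migrating groups. The motion was therefore expected to begin on the C7 side, so that C7-O8 would give way before C1-N2. The forecaster pictured N2 bridging the two carbons, and it thought that O8 would only then swing to C1. The path was thus expected to run in two stages through one saddle, and the saddle was expected to be central in overall progress. The forecaster judged that such exchanges across four centres should be costly. It argued that the stabilised cation at C7 and the nucleophilic nitrogen should bring the cost down.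

Now I walk the path itself. I fix my conventions before any value appears: energies are given in electronic energy at B3LYP-D3(BJ)/def2-SVP in the gas phase, unless something else is named, and a barrier is counted from the minimum at the reactant end of the path. For the bonds, the bond orders are of Wiberg's kind, in the IAO basis.

I look at the four bonds on the way up to the saddle. 25% into the stretch of the path in which the bonds change, the electronic energy at B3LYP-D3(BJ)/def2-SVP in the gas phase stands at 78.2 kcal/mol above the minimum at the reactant end of the path; C7-N2 is 2.59 Å long (bond order 0.02), C1-O8 is 1.96 Å long (0.26), C7-O8 is 1.99 Å long (0.34), C1-N2 is 1.92 Å long (0.58).

Where is the top? The transition state lies at 31% of the stretch of the path in which the bonds change. I commit to the height next. The climb along this path comes out as a barrier of 83.6 kcal/mol in electronic energy above the minimum at the reactant end of the path at B3LYP-D3(BJ)/def2-SVP in the gas phase. A single-point energy on the same geometries yields a barrier of 88.6 kcal/mol in electronic energy above the minimum at the reactant end of the path at ωB97M-V/def2-TZVP//B3LYP-D3(BJ)/def2-SVP in the gas phase. On the height, the blind forecast of 38.0 kcal/mol for the barrier in electronic energy above the minimum at the reactant end of the path at B3LYP-D3(BJ)/def2-SVP in the gas phase lies 45.6 kcal/mol under the calculated value. As to where the saddle sits, the blind forecast that the transition state would be central holds: judged by how far the bond changes have come, the transition state is central.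

I move on past the top. What remains to watch is the nitrogen N2 and its distance to each of the two carbons. 75% into the stretch of the path in which the bonds change, the electronic energy at B3LYP-D3(BJ)/def2-SVP in the gas phase stands at 35.8 kcal/mol above the minimum at the reactant end of the path; C7-N2 is 2.23 Å long (bond order 0.42), C1-O8 is 1.38 Å long (0.98), C7-O8 is 2.36 Å long (0.02), C1-N2 is 2.54 Å long (0.02).

Which sequence can I state? For the two new bonds, along the path C7-N2 lags behind C1-O8. The forecast that N2 would bridge the two carbons before O8 swung to C1 therefore does not hold. For the two bonds at C7, along the path C7-O8 changes before C7-N2. For the two bonds of N2, along the path C1-N2 changes before C7-N2.

Then the two bonds that break. The blind forecast that C7-O8 would change before C1-N2 along the path has the numbers leaning in its favour: on the way up to the saddle they put C7-O8 ahead, though not by enough on every measure for a firm call.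

The last question is the number of stages, and here the forecast that the path would run in two stages does not hold: along the path the bonds change in one stage.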